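I start from the drawing: `CCC(=O)c1c[cH:7][cH:5][cH:2][c:9]1[O:6][CH2:10][CH:3]=[CH2:8]>>CCC(=O)C1=C[CH:7]=[CH:5][C@@H:2]([CH2:8][CH:3]=[CH2:10])[C:9]1=[O:6]`. C9 carries the ether oxygen O6. O6 carries the allyl chain, C10 then C3 then C8. C2 is the ring carbon beside C9, and it bears only a hydrogen. On the other side of C9 sits the ring carbon with the propanoyl group. So the oxygen and the acyl group are neighbours on an aromatic ring.

Now the bonds. C2-C8 forms. O6-C10 breaks. C9-O6 rises to a double bond. C10-C3 rises to a double bond, and C3-C8 drops to a single bond. C2-C9 drops to a single bond too. In the ring, C2-C5 drops to a single bond and C5-C7 rises to a double bond. C2 ends as a tetrahedral carbon bearing the allyl chain. The aromatic ring is gone from the product.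

As drawn, from left to right, this step is a Claisen-type [3,3]-sigmatropic rearrangement of an allyl vinyl or allyl aryl ether, sulfide or amine.

Six atoms make the ring at the saddle point: C2, C9, O6, C10, C3 and C8. In the calculation they form a boat.

What would one expect from this? The forecaster reasoned that losing the aromatic ring would already make the climb costly. It expected the boat to add a penalty on top. The forecaster pictured the ends eclipsed, with filled orbitals pressed together. The step itself was expected to run uphill, since the lost ring should outweigh the new carbon-oxygen double bond. The forecaster judged that the propanoyl group would soften this a little through extended conjugation in the dienone.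

I fix the count: barriers are counted from the reactant at its lowest located minimum; unless something else is named they are given in electronic energy, in the gas phase, at ωB97M-V/def2-TZVP//B3LYP-D3(BJ)/def2-SVP. The calculation puts this step at a barrier of 42.5 kcal/mol in electronic energy above the reactant at its lowest located minimum at ωB97M-V/def2-TZVP//B3LYP-D3(BJ)/def2-SVP in the gas phase. The blind forecast of 38.0 kcal/mol for the barrier in electronic energy above the reactant at its lowest located minimum at ωB97M-V/def2-TZVP//B3LYP-D3(BJ)/def2-SVP in the gas phase lies 4.5 kcal/mol under the calculated value.

I go on through the kinds of energy. Zero-point energy comes next, with a barrier of 40.6 kcal/mol in electronic energy with zero-point energy above the reactant at its lowest located minimum at ωB97M-V/def2-TZVP//B3LYP-D3(BJ)/def2-SVP in the gas phase. For enthalpy I note a barrier of 40.4 kcal/mol in enthalpy above the reactant at its lowest located minimum at ωB97M-V/def2-TZVP//B3LYP-D3(BJ)/def2-SVP in the gas phase.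

The free energy of activation is the free-energy gap between the saddle point and the reactant, the quantity that a rate constant depends on.

The harmonic treatment gives a barrier of 41.4 kcal/mol in free energy (harmonic, 1 atm) above the reactant at its lowest located minimum at ωB97M-V/def2-TZVP//B3LYP-D3(BJ)/def2-SVP in the gas phase. With the other standard state I have a barrier of 41.4 kcal/mol in free energy (harmonic, 1 M) above the reactant at its lowest located minimum at ωB97M-V/def2-TZVP//B3LYP-D3(BJ)/def2-SVP in the gas phase. Treating the low modes after Grimme brings me to a barrier of 41.1 kcal/mol in free energy (low modes after Grimme, 1 atm) above the reactant at its lowest located minimum at ωB97M-V/def2-TZVP//B3LYP-D3(BJ)/def2-SVP in the gas phase. The other standard state there leaves a barrier of 41.1 kcal/mol in free energy (low modes after Grimme, 1 M) above the reactant at its lowest located minimum at ωB97M-V/def2-TZVP//B3LYP-D3(BJ)/def2-SVP in the gas phase.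

Now the zero. I can count from the end of the path itself, and there I find a barrier of 42.5 kcal/mol in electronic energy above the minimum at the reactant end of the path at ωB97M-V/def2-TZVP//B3LYP-D3(BJ)/def2-SVP in the gas phase.

Last, where the step leads. The path ends at a reaction energy of 9.0 kcal/mol in electronic energy between the minima at the two ends of the path at ωB97M-V/def2-TZVP//B3LYP-D3(BJ)/def2-SVP in the gas phase. The geometry level shows a reaction energy of 10.8 kcal/mol in electronic energy between the minima at the two ends of the path at B3LYP-D3(BJ)/def2-SVP in the gas phase. The separate molecules show a reaction energy of 7.7 kcal/mol in electronic energy between the separate, relaxed molecules of the two sides at ωB97M-V/def2-TZVP//B3LYP-D3(BJ)/def2-SVP in the gas phase. The blind forecast of 10.0 kcal/mol for the reaction energy in electronic energy between the separate, relaxed molecules of the two sides at ωB97M-V/def2-TZVP//B3LYP-D3(BJ)/def2-SVP in the gas phase lies 2.3 kcal/mol over the calculated value.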